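The bonds that have to be made and broken in this step carry their atom labels in the reaction as drawn, `C[Si](C)(C)[C@@:9]1(C)[CH2:2][C:1](=O)[O:6]1>>C[Si](C)(C)[C:9](C)=[O:6].O=[C:1]=[CH2:2]`. As drawn, from left to right, this step is a [2+2] cycloreversion of a beta-lactone to a ketene and a carbonyl compound. Two bonds have to break, and both belong to the ring of the reactant: C2-C9 breaks, and O6-C1 breaks. No bond forms between atoms that were unbonded in the reactant. The other two ring bonds stay in place and change their order: C2-C1 rises to a double bond, and C9-O6 rises to a double bond. The reactant is one molecule, `C[Si](C)(C)[C@@:9]1(C)[CH2:2][C:1](=O)[O:6]1`, built on a four-membered ring of three carbon atoms and one oxygen atom. Read around the ring, the atoms run C9, C2, C1, O6 and back to C9. C1 is the carbonyl carbon of the lactone and bears a doubly bonded oxygen outside the ring, while O6 is the ring oxygen. C2 is a methylene group between C1 and C9. C9 bears four different substituents: O6, C2, a methyl group and a trimethylsilyl group, which makes it a stereocentre. The reacting atoms separate into two pairs. C9 and O6 end up in the carbonyl compound `C[C:9](=[O:6])[Si](C)(C)C`, where C9 is a carbonyl carbon bearing the methyl and trimethylsilyl groups and is a stereocentre no longer. C1 and C2 end up in ketene, `[CH2:2]=[C:1]=O`, where C1 bears two double bonds, one to C2 and one to the oxygen it carried in the ring compound, and C2 keeps its two hydrogens. In this class one molecule passes through the saddle point; level, geometries and harmonic frequencies: B3LYP-D3(BJ)/def2-SVP, gas phase; both barriers count from the reactant at its lowest located minimum. Added here is the change in zero-point energy, the energy that a molecule's vibrations keep even at absolute zero. In electronic energy 49.1 kcal/mol, with zero-point energy 46.4 kcal/mol: this reaction's correction comes to -2.7 kcal/mol. Over 166 counted reactions of the class: a median of -3.0 kcal/mol, -3.5 kcal/mol to -2.6 kcal/mol for four in five. Among these reactions a correction of -3.0 kcal/mol brought the electronic barrier to the one with zero-point energy, within a margin of 0.5 kcal/mol, in at least four cases in five. Here: 46.1 kcal/mol with the median correction, 46.4 kcal/mol by the calculation: 0.3 kcal/mol apart, inside the margin.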